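In `CCC(=O)c1cc[c:8](-[c:7]2[n:6][o:3][c:9](=O)[o:4]2)cn1>>CCC(=O)c1cc[c:8]([N:6]=[C:7]=[O:4])cn1.O=[C:9]=[O:3]`, the reacting carbon C8 is a member of a pyridine ring and bears C7 of a second ring as its substituent. C8 has two ring carbons as neighbours, each with a hydrogen, and one of them stands next to the ring nitrogen. A propanoyl group sits on the ring carbon para to C8, and that carbon is also bonded to the ring nitrogen. The second ring is five-membered and holds two carbons, two oxygens and one nitrogen. Starting from C7, this ring runs through N6, O3, C9 and O4 and returns to C7, with a double bond between C7 and N6. C9 stands between the two ring oxygens and carries a carbonyl oxygen outside the ring, while N6 bears no substituent and C7 bears the pyridine ring beyond its ring bonds. In the reaction the C8-C7 bond breaks and the C8-N6 bond forms, which moves the pyridine ring from carbon to nitrogen. N6-O3 breaks and C9-O4 breaks, and the five-membered ring is gone. In the pyridine product, C8 bears N6, and C7 keeps its double bond to N6 while C7-O4 rises to a double bond. O3-C9 rises to a double bond, and C9 with its two oxygens leaves as carbon dioxide.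

50 reactions that we have computed ourselves make up a card (the numbers of one class's reactions, counted together) of this reaction's class: each is, as drawn, a loss of carbon dioxide from a dioxazolone to an isocyanate (the Lossen type); without exception they start from a 1,4,2-dioxazol-5-one whose position 3 bears a pyridin-3-yl ring with a group at its own position 6. Electronic energies throughout, at ωB97M-V/def2-TZVP//B3LYP-D3(BJ)/def2-SVP in the gas phase; barriers are measured from the minimum at the reactant end of the path. The card's barriers have a median of 44.5 kcal/mol; eight of ten lie between 44.1 kcal/mol and 45.0 kcal/mol. Tried on its own members, each left out in turn, the median of the others misses the calculated barrier by 0.3 kcal/mol on the mean; 100% of these estimates lie within two kcal/mol. The other members' median gives this reaction 44.5 kcal/mol. For this reaction the calculation gives a barrier of 44.4 kcal/mol. Held against the range that eight in ten of the card's barriers fill, this barrier lies inside it. Estimate and calculation lie 0.1 kcal/mol apart, the estimate too high; on the mean the card errs by 0.3 kcal/mol, so this miss is the smaller. At the saddle point, C8-N6 measures 2.13 Å to 2.16 Å in eight of ten of the card's reactions, 2.15 Å by the card's estimate and 2.16 Å in the calculation; C8-C7 measures 1.52 Å to 1.53 Å in eight of ten of the card's reactions, 1.52 Å by the card's estimate and 1.53 Å in the calculation; N6-O3 measures 1.91 Å to 1.95 Å in eight of ten of the card's reactions, 1.93 Å by the card's estimate and 1.91 Å in the calculation; C9-O4 measures 2.06 Å to 2.20 Å in eight of ten of the card's reactions, 2.13 Å by the card's estimate and 2.21 Å in the calculation.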